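`[BH3-:3][NH3+:9].CC(=O)OC[C:2](C1CC1)=[O:4]`

This case starts from a ketone and an amine borane. In the ketone, C2 carries the double bond to O4, a cyclopropyl group and a methylene group, and the methylene group carries the oxygen of an ester group. The ester's own carbonyl carbon stands apart from C2, with two atoms between them. The cyclopropyl ring holds three carbons. In the amine borane, B3 carries three hydrogens, among them H3, and N9 carries three hydrogens, among them H9. B3 and N9 are joined to each other, with a formal negative charge on B3 and a formal positive charge on N9.

As drawn, the reaction is `[BH3-:3][NH3+:9].CC(=O)OC[C:2](C1CC1)=[O:4]>>[BH2:3][NH2:9].CC(=O)OC[C@@H:2](C1CC1)[OH:4]`. As drawn, from left to right, this step is a transfer of two hydrogens from an amine borane to a carbonyl group. Read from left to right, H3 passes from B3 to C2 and H9 passes from N9 to O4. Two bonds form, H3-C2 and H9-O4, and two break, B3-H3 and H9-N9. C2-O4 drops to a single bond. In the drawn alcohol product, C2 carries the former H3, O4, the cyclopropyl group and the methylene group. B3 and N9 keep two hydrogens each.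

Unless something else is named, an energy here is an electronic energy at B3LYP-D3(BJ)/def2-SVP in the gas phase, and a barrier is counted from the complex of the two partners. The bond orders are of Wiberg's kind, in the IAO basis. The path runs in one stage.

Where on that path does the transition state lie? The transition state lies at 44% of the stretch of the path in which the bonds change. How far have the four bonds come there in bond order? The four forming and breaking bonds have made 44% of their change in bond order at the transition state, on average: by that measure (under 40% early, over 60% late) it is central; where it lies on the way, in per cent of the stretch, is another measure. How high is the transition state? The climb comes out as a 15.9 kcal/mol barrier in electronic energy above the complex of the two partners at B3LYP-D3(BJ)/def2-SVP in the gas phase. Beside it stands an 18.6 kcal/mol barrier in electronic energy above the complex of the two partners at ωB97M-V/def2-TZVP//B3LYP-D3(BJ)/def2-SVP in the gas phase.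

The atoms to watch are H3, between B3 and C2, and H9, between N9 and O4: at 44% of the stretch of the path in which the bonds change the electronic energy at B3LYP-D3(BJ)/def2-SVP in the gas phase is 15.9 kcal/mol above the complex of the two partners, with H9-O4 at 1.34 Å (bond order 0.32), H3-C2 at 1.33 Å (0.47), H9-N9 at 1.18 Å (0.57), B3-H3 at 1.40 Å (0.45). Do H9-O4 and H9-N9 change together or one after the other? Along the path H9-O4 and H9-N9 change together. Which is further along at the transition state, B3-H3 or H9-N9? At the transition state, B3-H3 is further along than H9-N9. And how do B3-H3 and H3-C2 stand to each other there? At the transition state, B3-H3 and H3-C2 are about equally far along.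

Now look again at the former H3 on C2 and the former H9 on O4: at 76% of the stretch of the path in which the bonds change the electronic energy at B3LYP-D3(BJ)/def2-SVP in the gas phase is 1.6 kcal/mol above the complex of the two partners, with H9-O4 at 0.99 Å (bond order 0.75), H3-C2 at 1.12 Å (0.80), H9-N9 at 1.75 Å (0.12), B3-H3 at 1.69 Å (0.12). At 76% of that stretch the path is not yet at its end: the energy there lies 13.4 kcal/mol above the minimum at the product end of the path. The calculation finds a reaction energy of -11.8 kcal/mol in electronic energy between the minima at the two ends of the path at B3LYP-D3(BJ)/def2-SVP in the gas phase.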